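I start with what is drawn. I have two esters of formic acid, `[O:6]=[CH:1][O:8][CH2:7][CH2:3]C(=O)c1ccccc1` and `C[CH2:3][CH2:7][O:8][CH:1]=[O:6]`. In each, O8 joins C7 to C1, and C1 carries O6 as its carbonyl oxygen. H3 sits on C3, and C3 is bonded to C7. The reacting atoms C1, O6, H3, C3, C7 and O8 form a ring of six atoms. O6 takes H3: H3-O6 forms, H3-C3 breaks and C7-O8 breaks. C3-C7 rises to a double bond, O8-C1 rises to a double bond and C1-O6 drops to a single bond. The alkenes are `C=CC(=O)c1ccccc1` and `C=CC`.

Now the one change. In the propyl member, C3 carries a methyl group. In the 3-oxo-3-phenylpropyl member, C3 carries a ketone carbonyl, and that carbonyl carbon bears a phenyl ring. The change sits directly on an atom that loses a bond.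

The forecaster reasoned that the ketone would make H3 easier to transfer as a proton. The forecaster argued that negative character at C3 would spread onto the ketone oxygen. It expected the conjugated alkene to help as well. The methyl group should do little for that negative end. The forecaster concluded that the 3-oxo-3-phenylpropyl member would have the lower barrier by a clear margin.

What follows is electronic energy at ωB97M-V/def2-TZVP on geometries from B3LYP-D3(BJ)/def2-SVP in the gas phase wherever nothing else is named, with each barrier counted from the reactant at its lowest located minimum. The blind forecast that the 3-oxo-3-phenylpropyl member would have the lower barrier holds: the barrier in electronic energy above the reactant at its lowest located minimum at ωB97M-V/def2-TZVP//B3LYP-D3(BJ)/def2-SVP in the gas phase for the propyl member, 53.7 kcal/mol, is higher than that for the 3-oxo-3-phenylpropyl member, 44.4 kcal/mol. On the size of the gap, the blind forecast of 5.0 kcal/mol for the gap by which the 3-oxo-3-phenylpropyl member would lie below the other, both barriers taken in electronic energy above the reactant at its lowest located minimum at ωB97M-V/def2-TZVP//B3LYP-D3(BJ)/def2-SVP in the gas phase, came out 4.3 kcal/mol too small. From one member to the other, the barrier in electronic energy above the reactant at its lowest located minimum at ωB97M-V/def2-TZVP//B3LYP-D3(BJ)/def2-SVP in the gas phase of the 3-oxo-3-phenylpropyl member lies 9.3 kcal/mol below that of the propyl member.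

Now I look at the two transition states, one bond at a time. I go to the atom that carries the change. H3-C3 at the transition state of the propyl member, 1.31 Å, is shorter than that bond at the transition state of the 3-oxo-3-phenylpropyl member, 1.49 Å. Next I take the bond that H3 is making. H3-O6 at the transition state of the 3-oxo-3-phenylpropyl member, 1.15 Å, is shorter than that bond at the transition state of the propyl member, 1.33 Å. Then I move to the other bond that breaks. C7-O8 at the transition state of the propyl member, 2.02 Å, is longer than that bond at the transition state of the 3-oxo-3-phenylpropyl member, 1.78 Å.

I want one figure per member for how far the bonds have come. Bond orders are Wiberg bond orders in the IAO basis, at B3LYP-D3(BJ)/def2-SVP. The mean share of their change in bond order that the three forming and breaking bonds have made at the transition state of the propyl member, 53%, is smaller than that at the transition state of the 3-oxo-3-phenylpropyl member, 59%. How evenly do the three bonds change? The synchronicity at the transition state of the 3-oxo-3-phenylpropyl member, 0.86, is smaller than that at the transition state of the propyl member, 0.92. I rank the bonds within one member. At the transition state of the 3-oxo-3-phenylpropyl member, H3-O6 is further along than C7-O8. H3-C3 is further along than C7-O8 at the transition state of the 3-oxo-3-phenylpropyl member. Where on the path do the saddle points sit? The transition state is central in both members. Where does the step end? The reaction energy in electronic energy between the separate, relaxed molecules of the two sides at ωB97M-V/def2-TZVP//B3LYP-D3(BJ)/def2-SVP in the gas phase for the 3-oxo-3-phenylpropyl member, 18.6 kcal/mol, is higher than that for the propyl member, 17.3 kcal/mol.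

Does the H3-C3 distance at the transition state go along with the barrier in this pair?

In this pair the lower barrier in electronic energy above the reactant at its lowest located minimum at ωB97M-V/def2-TZVP//B3LYP-D3(BJ)/def2-SVP in the gas phase goes with the longer H3-C3 distance at the transition state.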